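Let us read the reactant `[H]/N=[C:4](N)/[CH:7]=[C:1](/C)[CH:3]=O` as it is drawn. C4 is the amidine carbon: it bears an imine nitrogen with its hydrogen and an amino group, and it is bonded to C7. C7 carries one hydrogen and is doubly bonded to C1. C1 bears a methyl group and the formyl carbon C3, which has its own hydrogen and a doubly bonded oxygen. So the chain of reacting atoms reads C4, C7, C1, C3, with the two heteroatom-bearing carbons at its outer positions.

Now the products, `C[C:1]#[CH:7]` and `[H]/N=[C:4](\N)[CH:3]=O`. The two outer carbons are joined to each other there, and the two inner carbons are left as propyne. Between the two drawings, C4-C3 forms, C4-C7 breaks and C1-C3 breaks. With one new bond across the chain, the four reacting atoms make a ring of four atoms at the saddle point.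

What we want to know at the board is this. How long are the three bonds in that ring? Do the two breaking bonds share the change evenly? And what does the inner carbon pair look like there?

The RGD1 data set gives the saddle point and the energies: electronic energies at B3LYP-D3/TZVP in the gas phase, each side as the set optimised it, each molecule on its own. Ours, on the set's geometries, are the bond orders (Wiberg, IAO basis) and the IAO charges, at B3LYP-D3(BJ)/def2-SVP. The set assigned the saddle point to this reaction with a trained classifier, and it reports no path followed from it at a DFT level.

In the optimised saddle point we find C4-C3 at 1.82 Å and C4-C7 at 2.13 Å and C1-C3 at 1.63 Å at the transition state. Between the two breaking bonds, the bond order of C1-C3 at the transition state, 0.70, is larger than that of C4-C7, 0.27. Counted as shares of each bond's own change, C4-C7 stands at 74% of its change in bond order at the transition state, while C1-C3 stands at 33% of its change in bond order. For the new bond, C4-C3 stands at 58% of its change in bond order, and C4-C3 is further along than C1-C3 at the transition state. The inner pair shows up as C1-C7 with a bond order of 2.08 at the transition state.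

Where does the saddle point stand between the two sides? Over the ring, the three forming and breaking bonds have made 55% of their change in bond order on average, and this is a central transition state. As a measure of evenness the calculation reports a synchronicity of 0.80 at the transition state.

Now the energies. How high is the climb for cutting two carbon-carbon bonds in a ring of this size? The answer is a barrier above the reactant that comes to 96.8 kcal/mol. For the two sides compared, the data set has a reaction energy that comes to 37.5 kcal/mol. For the way back, propyne and the formyl amidine meet a reverse barrier of 59.3 kcal/mol above the separate products.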